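`COC(=O)c1ccc([C:2]2=[CH:5][O:3][C:8]2(C)C)cc1>>COC(=O)c1ccc([C:2]([CH:5]=[O:3])=[C:8](C)C)cc1`

`CCC(=O)[C:2]1=[CH:5][O:3][C:8]1(C)C>>CCC(=O)[C:2]([CH:5]=[O:3])=[C:8](C)C`

Read from left to right, both reactions drawn here are of one class: each is a four-electron ring opening of a 2H-oxete.

The two structures differ at one position: the group on C2 is a substituted benzene ring in the 4-(methoxycarbonyl)phenyl member and a propanoyl group in the propanoyl member. In the first of these, a ring carbon of the benzene ring is bonded to C2, and the methoxycarbonyl group stands para to that carbon. In the propanoyl member, the ketone carbonyl carbon is bonded directly to C2. Each reactant contains a four-membered ring whose atoms run C2, C5, O3, C8. The ring holds a double bond between C2 and C5, C5 bears one hydrogen, and C8 bears two methyl groups.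

In both reactions one bond breaks, O3-C8, and none forms, which opens the ring. O3-C5 rises to a double bond, C2-C8 rises to a double bond, and C5-C2 drops to a single bond. The varied group therefore sits on an atom that loses no bond and gains none as drawn. C2 shares a bond with C8, one end of the breaking bond, and lies at the junction of the two carbon-carbon bonds that change order. Each product is an open-chain aldehyde, with C5 as the aldehyde carbon attached to C2 and C8 as the alkene end bearing the two methyl groups.

The level B3LYP-D3(BJ)/def2-SVP and the gas phase apply to every barrier here; both kinds of energy rest on the geometries computed at B3LYP-D3(BJ)/def2-SVP, and the harmonic frequencies are computed there too; a barrier means, for both members, the height above the reactant at its lowest located minimum; a gap is called only where it is larger than 1.0 kcal/mol; a free energy here means 298.15 K and an ideal gas at 1 atm for every molecule.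

In electronic energy the calculation gives 24.0 kcal/mol for the 4-(methoxycarbonyl)phenyl member and 19.7 kcal/mol for the propanoyl member; between the two lies a gap of 4.3 kcal/mol, the propanoyl member being the lower.

In free energy, the 4-(methoxycarbonyl)phenyl member has a barrier of 22.2 kcal/mol and the propanoyl member one of 17.6 kcal/mol; between the two lies a gap of 4.6 kcal/mol, the propanoyl member being the lower.

Going from electronic energy to free energy, the barrier of the 4-(methoxycarbonyl)phenyl member moves by -1.8 kcal/mol, that of the propanoyl member by -2.1 kcal/mol; the propanoyl member's barrier less the 4-(methoxycarbonyl)phenyl member's makes a gap of -4.3 kcal/mol before the change and of -4.6 kcal/mol after, a move of 0.3 kcal/mol.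

With 367 pairs of 263 reactions of this class counted, a single barrier moves by a median of 1.9 kcal/mol, the gap of a pair by a median of 0.4 kcal/mol, signs left aside; eight of ten gaps stay within 1.0 kcal/mol; among the 295 pairs with a called gap in electronic energy the order is the same in free energy for 281, the other way round for none and too close to call for 14; the count takes in this pair too.

For a further pair of this class, carry the gap over from electronic energy to free energy unchanged and allow 1.0 kcal/mol, which covers eight cases of ten; a single barrier is another matter: its median move, 1.9 kcal/mol, is at least twice the gap's, 0.4 kcal/mol; how true the harmonic treatment is lies outside these numbers.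

Worked on this pair: a move of 0.3 kcal/mol, within the allowance of 1.0 kcal/mol; the pair's order holds: the propanoyl member has the lower barrier in electronic energy and in free energy.

How often such an estimate holds was counted on some computed cases of the class; for further cases it may hold less often.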